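Start at the reactant end of the path, before any bond has started to change: one neutral molecule, a five-membered ring made of four carbons and one sulfur. Written out with its products, the step is `CO[C:4]1=[C:1](C2CCC2)[CH2:8][S:2](=O)(=O)[CH2:6]1>>CO[C:4]([C:1](C1CCC1)=[CH2:8])=[CH2:6].O=[S:2]=O`. The step drawn here, read from left to right, is a cheletropic loss of sulfur dioxide from a 3-sulfolene to a diene.

Now the atoms, going round the ring, for my own later use. S2 carries two oxygens, each double-bonded to it, and these oxygens have no labels of their own. S2 is also bonded to two methylene carbons, C8 and C6. C8 is bonded to C1, and C6 is bonded to C4. C1 and C4 are joined by the one carbon-carbon double bond of the ring. That closes the circuit: S2, C8, C1, C4, C6, back to S2.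

Next, what sits on the reacting atoms. C4 bears a methoxy group, attached through its oxygen. C1 bears a cyclobutyl group, attached through one of its ring carbons. Neither C1 nor C4 has a hydrogen. C8 and C6 carry two hydrogens each and no other group. The two sides of the ring differ as drawn: C8 is the neighbour of the cyclobutyl-bearing carbon, and C6 is the neighbour of the methoxy-bearing carbon. S2 stands between these two methylene carbons.

Then the bond changes, one at a time. C8-S2 breaks. C6-S2 breaks. Those are the two bonds that break, and S2 leaves with both of its oxygens as sulfur dioxide, `O=S=O`. No bond forms between atoms that were unconnected in the reactant. Among the carbons, the changes are in bond order alone. C8-C1 rises to a double bond. C4-C6 rises to a double bond. C1-C4 drops to a single bond. The methoxy and cyclobutyl groups stay attached where they were. What remains is the diene `[CH2:6]=[C:4](OC)[C:1](=[CH2:8])C1CCC1`, an open chain of four carbons running C8, C1, C4, C6, with a methylene carbon at each end, the cyclobutyl group on C1 and the methoxy group on C4.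

How far a bond has come means the share that it has made of its change in Wiberg bond order between the path's two ends; energies are electronic, at B3LYP-D3(BJ)/def2-SVP, in the gas phase, counted from the minimum at the reactant end of the path. This step's barrier is 16.8 kcal/mol and its reaction energy -4.1 kcal/mol. The saddle point has C8-S2 at 2.35 Å (bond order 0.33) and C6-S2 at 2.08 Å (bond order 0.50). There the two breaking bonds have come 47% of their way on the mean; in its class, 408 steps computed alike, the median is 54% and eight of ten lie between 50% and 58%: this step lies under the lower end of that span. These steps split at their median reaction energy, +1.1 kcal/mol: the half with the lower reaction energies has its saddle points at a median of 54%, the other half at 55%: within a point of each other: in this class the two halves do not part; this step is of the half with the lower reaction energies. Its class beside two others computed alike, in the order of their median reaction energies; each gives that median and the median of how far the bonds have come at the saddle points: a loss of carbon dioxide from a dioxazolone to an isocyanate (the Lossen type), 65 steps: -46.0 kcal/mol, 45%; a transfer of two hydrogens from formic acid to an imine, drawn as one step, 37 steps: -17.3 kcal/mol, 50%; this step's class, 408 steps: +1.1 kcal/mol, 54%. Within 4 points of the median of this step's class: there lie eight of ten or more of its steps, and so much a next step of the class has to allow for. The def2-SVP basis is too small for the bonds of oxidised sulfur. On the same geometries the more reliable ωB97M-V/def2-TZVP gives this step a barrier of 30.8 kcal/mol and a reaction energy of +10.3 kcal/mol. In electronic energy the step is therefore uphill, not downhill. At ωB97M-V/def2-TZVP the median reaction energy for this step's class would be about +14 kcal/mol in place of +1.1 kcal/mol.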